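The groups around the reacting atoms can be read straight off the drawing: `C[C:9](=[CH2:1])[C:7](c1ccccc1F)=[N+:3]=[N-:2]>>C[C:9]1=[C:7](c2ccccc2F)[N:3]=[N:2][CH2:1]1`. C7, the diazo carbon, carries an ortho-fluorophenyl ring and is bonded to N3, which bears the formal plus charge, while the end nitrogen N2 bears the formal minus charge. Next to C7 stands C9, which carries a methyl group and is double-bonded to the methylene end C1. The step drawn here, read from left to right, is a 1,5-electrocyclisation of a vinyldiazo compound to a 3H-pyrazole.

The reactant is an open chain of five heavy atoms, running C1, C9, C7, N3, N2. C1 at one end bears two hydrogens and N2 at the other end bears no group at all. C1-N2 forms and joins the two ends of the chain. C9-C7 rises to a double bond, and C1-C9 and C7-N3 each drop to a single bond. The product is a neutral five-membered ring with no formal charges, in which the methylene C1 now sits between C9 and N2, and N2 now bears C1 as well as N3.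

The geometries come from B3LYP-D3(BJ)/def2-SVP; the barriers, electronic energies in the gas phase, count from the reactant at its lowest located minimum. From B3LYP-D3(BJ)/def2-SVP to ωB97M-V/def2-TZVP this step's barrier goes from 23.4 kcal/mol to 24.6 kcal/mol: by +1.2 kcal/mol. In its class the 99 steps computed alike have a median move of +0.7 kcal/mol; eight of ten of those steps lie between -0.3 kcal/mol and +1.2 kcal/mol: this step lies at the upper edge of that span. A median move of +0.7 kcal/mol is less than the scatter around it: the allowance counts for more than the median; the ωB97M-V/def2-TZVP barrier of a next step computed alike is estimated from its B3LYP-D3(BJ)/def2-SVP barrier by adding the class's median, and 1.0 kcal/mol is the allowance: it held in eight of ten or more of these steps. The bare distance between this step's two barriers is 1.2 kcal/mol; with the median added the sum reads 24.1 kcal/mol and misses by 0.5 kcal/mol: within the allowance. This step is itself among the 99 steps counted.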